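Start with the drawing, `CCC[C:5]1=[CH:10][C@H:7]2[CH2:2][CH2:6][C@@H:11]1[C:3](C#N)=[C:8]2C#N>>CCC[c:5]1[cH:10][cH:7][c:8](C#N)[c:3](C#N)[cH:11]1.[CH2:2]=[CH2:6]`, and look at which groups sit on or next to C7 and C11. Each of these two bridgehead carbons carries one hydrogen, and the methylene carbons C2 and C6 link them as a two-carbon bridge. Next to C11 stand C5, with the propyl group, and C3, with a cyano group. Next to C7 stand C10, with a hydrogen, and C8, with the second cyano group. C3 and C8 are joined by a double bond, and so are C5 and C10.

What has to go? C7-C2 and C11-C6 break, C2 and C6 leave as ethylene, and the six ring carbons that remain make up the benzene ring of the product.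

As drawn, from left to right, this step is a retro-Diels-Alder loss of an alkene from a bicyclooctadiene to an arene.

What should you expect from the structures alone? The forecaster reasoned that the new pi bond of ethylene and the forming benzene ring would repay the two broken bonds, so the step should run downhill. It expected the cyano groups to leave the reactant somewhat less strongly bound. For the barrier, the forecaster pictured one concerted event in which two strong bonds would have to stretch. It judged that the forming ring would help. The cyano groups should lower the barrier a little, and the propyl group should do almost nothing.

So how high is the climb? Unless something else is named, an energy here is an electronic energy at ωB97M-V/def2-TZVP on geometries from B3LYP-D3(BJ)/def2-SVP in the gas phase, and a barrier is counted from the reactant at its lowest located minimum. The calculation finds a 37.2 kcal/mol barrier in electronic energy above the reactant at its lowest located minimum at ωB97M-V/def2-TZVP//B3LYP-D3(BJ)/def2-SVP in the gas phase. The blind forecast of 36.0 kcal/mol for the barrier in electronic energy above the reactant at its lowest located minimum at ωB97M-V/def2-TZVP//B3LYP-D3(BJ)/def2-SVP in the gas phase lies 1.2 kcal/mol under the calculated value and counts as a hit.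

From where else can you count? The minimum at the reactant end of the path is a starting point of its own, and from it the climb comes out as a 37.2 kcal/mol barrier in electronic energy above the minimum at the reactant end of the path at ωB97M-V/def2-TZVP//B3LYP-D3(BJ)/def2-SVP in the gas phase.

Now keep the geometries and change the level. Keeping the structures of the saddle point and of the minima on both sides as B3LYP-D3(BJ)/def2-SVP gave them, the barrier in electronic energy above the reactant at its lowest located minimum in the gas phase is 31.4 kcal/mol at B3LYP-D3(BJ)/def2-SVP, 28.6 kcal/mol at B3LYP-D3(BJ)/def2-TZVP, 37.8 kcal/mol at PBE0-D3(BJ)/def2-SVP, 40.3 kcal/mol at ωB97X-D/def2-SVP and 37.2 kcal/mol at ωB97M-V/def2-TZVP. Take the shifts in turn. In electronic energy in the gas phase, the change from B3LYP-D3(BJ)/def2-SVP to B3LYP-D3(BJ)/def2-TZVP//B3LYP-D3(BJ)/def2-SVP lowers the barrier, counted from the reactant at its lowest located minimum, by 2.8 kcal/mol. Next, in electronic energy in the gas phase, the change from B3LYP-D3(BJ)/def2-SVP to PBE0-D3(BJ)/def2-SVP//B3LYP-D3(BJ)/def2-SVP raises the barrier, counted from the reactant at its lowest located minimum, by 6.4 kcal/mol. Then, in electronic energy in the gas phase, the change from B3LYP-D3(BJ)/def2-SVP to ωB97X-D/def2-SVP//B3LYP-D3(BJ)/def2-SVP raises the barrier, counted from the reactant at its lowest located minimum, by 8.9 kcal/mol.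

What about the medium? For toluene, going from the gas phase to a conductor-like polarizable continuum model of toluene at B3LYP-D3(BJ)/def2-SVP, in electronic energy, moves the barrier, counted from the reactant at its lowest located minimum, by 0.6 kcal/mol, which counts as about the same, and going from the gas phase to the SMD (solvation model based on density) continuum model of toluene at B3LYP-D3(BJ)/def2-SVP, in electronic energy, moves the barrier, counted from the reactant at its lowest located minimum, by 0.1 kcal/mol, which counts as about the same. For acetonitrile, going from the gas phase to a conductor-like polarizable continuum model of acetonitrile at B3LYP-D3(BJ)/def2-SVP, in electronic energy, lowers the barrier, counted from the reactant at its lowest located minimum, by 1.2 kcal/mol, and going from the gas phase to the SMD (solvation model based on density) continuum model of acetonitrile at B3LYP-D3(BJ)/def2-SVP, in electronic energy, moves the barrier, counted from the reactant at its lowest located minimum, by 0.6 kcal/mol, which counts as about the same.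

Where does the step lead? The step ends on a reaction energy in electronic energy between the minima at the two ends of the path at ωB97M-V/def2-TZVP//B3LYP-D3(BJ)/def2-SVP in the gas phase that comes to 3.8 kcal/mol. The step also has a reaction energy in electronic energy between the minima at the two ends of the path at B3LYP-D3(BJ)/def2-SVP in the gas phase that comes to 0.4 kcal/mol. The step carries a reaction energy in electronic energy between the separate, relaxed molecules of the two sides at ωB97M-V/def2-TZVP//B3LYP-D3(BJ)/def2-SVP in the gas phase that comes to 6.9 kcal/mol. The blind forecast of -12.0 kcal/mol for the reaction energy in electronic energy between the separate, relaxed molecules of the two sides at ωB97M-V/def2-TZVP//B3LYP-D3(BJ)/def2-SVP in the gas phase lies 18.9 kcal/mol under the calculated value.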